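The forecaster's first thought starts from this drawing, and mine starts there too: `CC(C)(C)[N:8]=[N+:1]=[N-:2].C[C:5](C=O)=[CH2:9]>>CC(C)(C)[N:8]1[N:1]=[N:2][CH2:9][C@@:5]1(C)C=O`.

As drawn, from left to right, this step is a 1,3-dipolar cycloaddition of an azide to an alkene.

Partner A is `CC(C)(C)[N:8]=[N+:1]=[N-:2]`, which bears N1, N2 and N8, and partner B is `[CH2:9]=[C:5](C)C=O`, which bears C5 and C9.

I read the drawing before anything else. Two bonds form, N8-C5 and N2-C9. The new ring holds five atoms: N8, N1, N2, C9 and C5. C5-C9 drops to a single bond. N8-N1 drops to a single bond as well. N8 carries the tert-butyl group. C5 carries a methyl group and the aldehyde group. C9 is the methylene end of the double bond.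

Now the forecast, step by step. The forecaster reasoned that the aldehyde group would make the double bond electron-poor. It reasoned that N2 would reach for C9, the unsubstituted end. The forecaster expected N8-C5 to be the harder contact to make, since it would join a nitrogen bearing the tert-butyl group to a carbon on its way to being quaternary. It expected N8-C5 to stand appreciably longer than N2-C9 at the transition state. The forecaster pictured a central transition state with the ring partly formed. It expected the loss of conjugation between the aldehyde group and the double bond to raise the barrier. The forecaster concluded with a figure for the barrier above the complex of the two partners and a figure for each contact.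

I have those commitments in front of me. Now I turn to the calculation, and I take geometry before energy, one contact at a time.

I begin at the methylene end. The optimised saddle point has an N2-C9 distance of 1.96 Å at the transition state. The forecast of 2.15 Å for N2-C9 came out 0.19 Å too long.

Now the contact at the carbon with the aldehyde group. Here the computed structure has an N8-C5 distance of 2.21 Å. The forecast of 2.35 Å for N8-C5 came out 0.14 Å too long, which counts as a hit.

Lengths alone leave me unsure how far the bonds have travelled. I need a measure for that. The bond orders are of Wiberg's kind, in the IAO basis and the charges are IAO charges, at B3LYP-D3(BJ)/def2-SVP. The two new bonds stand at a bond order of 0.48 for N2-C9 at the transition state and a bond order of 0.29 for N8-C5. The bonds of the two partners stand at a bond order of 1.48 for N8-N1, a bond order of 1.41 for C5-C9 and a bond order of 1.99 for N1-N2. I convert the new bonds to progress. N2-C9 has made 48% of its change in bond order. N8-C5 has made 31% of its change in bond order. The two forming bonds have made 39% of their change in bond order on average, and the calculation assigns a synchronicity of 0.78 at the transition state. The blind forecast that the transition state would be central does not hold: the saddle point is early.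

What of the charge on the two partners? The calculation assigns a net charge of -0.02 e on partner A at the transition state and a net charge of 0.02 e on partner B at the transition state.

Is there an intermediate to deal with on the way? The path has a single stage.

Energy comes now. Here the level is ωB97X-D/def2-TZVP//B3LYP-D3(BJ)/def2-SVP in the gas phase, energies are told in electronic energy and a barrier is measured from the complex of the two partners, save where something else is named. I ask first what the bending costs. The electronic distortion energy of partner A at B3LYP-D3(BJ)/def2-SVP in the gas phase, 23.9 kcal/mol, is larger than that of partner B, 9.6 kcal/mol. The contact between the bent partners brings an electronic interaction energy of -21.4 kcal/mol between the two distorted partners at the transition state at B3LYP-D3(BJ)/def2-SVP in the gas phase. Orbitals are my next stop. The gap from the HOMO of partner A to the LUMO of partner B at B3LYP-D3(BJ)/def2-SVP, 5.1 eV, is smaller than the gap from the HOMO of partner B to the LUMO of partner A at B3LYP-D3(BJ)/def2-SVP, 6.4 eV.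

Where does the path end? The calculation closes the step with a reaction energy that comes to -14.3 kcal/mol between the minima at the two ends of the path, in electronic energy at ωB97X-D/def2-TZVP//B3LYP-D3(BJ)/def2-SVP in the gas phase.

One question remains: the height of the climb. Level after level on the same structures (the saddle point and the minima on both sides, from B3LYP-D3(BJ)/def2-SVP), the barrier in electronic energy above the complex of the two partners in the gas phase reads 20.1 kcal/mol at B3LYP-D3(BJ)/def2-SVP, 18.7 kcal/mol at PBE0-D3(BJ)/def2-SVP, 24.4 kcal/mol at ωB97M-V/def2-TZVP, 22.9 kcal/mol at ωB97X-D/def2-SVP and 25.4 kcal/mol at ωB97X-D/def2-TZVP. The blind forecast of 25.0 kcal/mol for the barrier in electronic energy above the complex of the two partners at ωB97X-D/def2-TZVP//B3LYP-D3(BJ)/def2-SVP in the gas phase came out 0.4 kcal/mol too low, which counts as a hit.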